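Here is the student's question: when this amine oxide rearranges, how high is the barrier on the way to the Z-alkene, and how high on the way to the E-alkene?

Let us begin with what the drawing tells us, and take our time over it. The starting molecule is `CCOC(=O)[C@H:7]([CH:4]=[CH2:1])[N+:9](C)(C)[O-:2]`. Look at C7 first. It carries a hydrogen, the ester group, a vinyl group made of C4 and C1, and the nitrogen N9. N9 in turn carries two methyl groups and the oxygen O2. The formal charges sit side by side, plus on N9 and minus on O2. At the other end of the vinyl group, C1 is a plain methylene end.

Now compare that with the products. O2 ends up bonded to C1, and N9 stays on O2 with its two methyl groups. The new bond C1-O2 forms and C7-N9 breaks. In the same step, C4-C7 rises to a double bond and C1-C4 drops to a single bond.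

Where is the fork, then? Both paths make and break the same bonds, and they go by the name of the alkene they give. The Z-alkene path is `CCOC(=O)[C@H:7]([CH:4]=[CH2:1])[N+:9](C)(C)[O-:2]>>CCOC(=O)/[CH:7]=[CH:4]\[CH2:1][O:2][N:9](C)C`, and the E-alkene path is `CCOC(=O)[C@@H:7]([CH:4]=[CH2:1])[N+:9](C)(C)[O-:2]>>CCOC(=O)/[CH:7]=[CH:4]/[CH2:1][O:2][N:9](C)C`. The two drawings of the starting molecule are mirror images, but either enantiomer can take either path. In the Z-alkene, the ester group and C1 stand on the same side of C4-C7. In the E-alkene, they stand on opposite sides. Both transition states have the s-cis shape: the carbonyl group on C7 has its oxygen on the same side of its bond to C7 as the forming double bond C4-C7.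

What would one expect from the structures alone? The forecaster reasoned that the ester group would decide the geometry of the new double bond. On the E-alkene path that group should sit in an open outer position, away from the methyl groups on N9. On the Z-alkene path it would have to tuck in toward the dimethylamino fragment and, the forecaster mistakenly thought, the hydrogen on C4; on that path the ester group in fact lies on the same side as C1, away from that hydrogen. The forecaster argued that a Z double bond bearing the ester group would also be destabilised as it forms. The forecaster judged that any help from the ester group at C7 would be equal on both paths and would cancel. The forecaster expected that the E-alkene path would have the lower barrier, and the forecaster guessed a figure for the gap.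

Energies are given in electronic energy at ωB97M-V/def2-TZVP//B3LYP-D3(BJ)/def2-SVP in the gas phase and a barrier is counted from the reactant at its lowest located minimum, unless something else is named. On the two barriers, the blind forecast that the E-alkene path would have the lower barrier holds: the barrier in electronic energy above the reactant at its lowest located minimum at ωB97M-V/def2-TZVP//B3LYP-D3(BJ)/def2-SVP in the gas phase on the E-alkene path, 12.1 kcal/mol, is lower than that on the Z-alkene path, 15.0 kcal/mol. The blind forecast of 3.0 kcal/mol for the gap by which the E-alkene path would lie below the other, both barriers taken in electronic energy above the reactant at its lowest located minimum at ωB97M-V/def2-TZVP//B3LYP-D3(BJ)/def2-SVP in the gas phase, came out 0.1 kcal/mol too large, which counts as a hit.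

In the calculation, the barrier in electronic energy above the reactant at its lowest located minimum at ωB97M-V/def2-TZVP//B3LYP-D3(BJ)/def2-SVP in the gas phase of the E-alkene path lies 2.9 kcal/mol below that of the Z-alkene path, and the E-alkene path is favoured over the Z-alkene path, of the paths computed.

Now the products. The reaction energy in electronic energy between the reactant and the product, each at its lowest located minimum at ωB97M-V/def2-TZVP//B3LYP-D3(BJ)/def2-SVP in the gas phase on the E-alkene path, -16.7 kcal/mol, is lower than that on the Z-alkene path, -15.4 kcal/mol.

What do the two transition states look like? By bond order is meant the Wiberg bond order in the IAO basis, by charge the IAO charge, at B3LYP-D3(BJ)/def2-SVP. The transition state is early in both paths. Next, take the two bonds drawn as changing. At the Z-alkene transition state, C7-N9 is further along than C1-O2, and at the E-alkene transition state, C1-O2 is less advanced than C7-N9. Setting the two structures side by side, the two paths are about the same in the share of its change in bond order that C1-O2 has made, the share of its change in bond order that C7-N9 has made, the charge on C1, the charge on C7, the charge on N9 and the charge on O2, all at the transition state.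

A second pair of barriers comes from the calculation that supplied the geometries: the barrier in electronic energy above the reactant at its lowest located minimum at B3LYP-D3(BJ)/def2-SVP in the gas phase on the Z-alkene path, 6.7 kcal/mol, is higher than that on the E-alkene path, 3.2 kcal/mol.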